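Begin at the reactant end of the path, before any bond has started to change. You have two separate molecules on the board, and the whole step reads `[CH:3]#[N+:7][CH2-:6].CC(=O)OC[C:1]#[C:9]C>>CC(=O)OC[C:1]1=[C:9](C)[CH2:6][N:7]=[CH:3]1`. As drawn, from left to right, this step is a 1,3-dipolar cycloaddition of a nitrile ylide to an alkyne.

Take the partners in turn. What is the nitrile ylide? It is `[CH:3]#[N+:7][CH2-:6]`, a chain of three heavy atoms with N7 in the middle. C3 carries one hydrogen and is joined to N7 by a triple bond. N7 bears the formal positive charge. C6 is a methylene end, and it bears the formal negative charge. Both ends of the chain are carbons, then, and you can tell them apart by their hydrogens: one on C3, two on C6.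

What is the alkyne? It is `CC(=O)OC[C:1]#[C:9]C`, with its triple bond between C1 and C9. C9 bears a methyl group. C1 bears a methylene group, and that methylene is joined to the single-bonded oxygen of an acetate ester. The two alkyne carbons therefore carry different groups, and you have to ask which end of the ylide meets which carbon.

Which bonds form? Two of them: C3-C1 forms and C6-C9 forms. Read that through the groups. The end with one hydrogen meets the carbon with the ester-bearing methylene, and the methylene end meets the carbon with the methyl group. No bond breaks in the drawing.

What comes out? You get `CC(=O)OC[C:1]1=[C:9](C)[CH2:6][N:7]=[CH:3]1`, a single neutral molecule with a five-membered ring. Walk round it: C1, C9, C6, N7, C3, and back to C1. C1-C9 is drawn as a triple bond in the alkyne and as a double bond in the product. N7 and C3 are joined by a double bond in the product, and C3 keeps its hydrogen. C6 keeps its two hydrogens and now stands between N7 and C9. The methyl group stays on C9, and the ester-bearing methylene stays on C1.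

A bond's progress is the share made of its change in Wiberg bond order from end to end of the path; the energies, electronic, in the gas phase, at B3LYP-D3(BJ)/def2-SVP, count from the complex of the two partners. 10.7 kcal/mol is the barrier, -88.7 kcal/mol the reaction energy. At the saddle point C3-C1 measures 2.45 Å (bond order 0.20) and C6-C9 measures 2.42 Å (bond order 0.22). 20%: so far, on the mean, the two forming bonds have come at the saddle point; over 207 steps of the class, computed alike, the median is 19%, and the middle eight tenths run from 16% to 20%: this step lies at the upper edge of that span, within a point of its end. Of these steps the half with a reaction energy of -86.8 kcal/mol or under has its saddle points at a median of 18%, the other half at 19%: within a point of each other: in this class the two halves do not part; this step is of the more downhill half. Beside two other classes computed alike, from the most downhill on, each with its median reaction energy and the median of how far the bonds have come at its saddle points: this step's own class, 207 steps: -86.8 kcal/mol, 19%; 511 steps of the kind a 1,3-dipolar cycloaddition of a sulfine (a thiocarbonyl oxide) to an alkene: -32.1 kcal/mol, 37%; 422 steps of the kind a Diels-Alder reaction of an azine with an alkene: -5.7 kcal/mol, 42%. In this step's class the bonds have come within 3 points of the class's median in eight of ten or more of the steps: so much to allow for on a next step of the class. At the more reliable ωB97M-V/def2-TZVP the median reaction energy for the 1,3-dipolar cycloaddition of a sulfine to an alkene would be about -28 kcal/mol in place of -32.1 kcal/mol. At ωB97M-V/def2-TZVP the median reaction energy for the Diels-Alder reaction of an azine with an alkene would be about -12 kcal/mol in place of -5.7 kcal/mol.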